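At the saddle point of the step `C[N:3]([CH2:8][CH:4]=[CH2:7])[C:2](c1ccc(O)cc1)=[CH2:1]>>C/[N:3]=[C:2](/c1ccc(O)cc1)[CH2:1][CH2:7][CH:4]=[CH2:8]`, the reacting atoms form a ring of six, C1, C2, N3, C8, C4 and C7, in the shape of a boat. In the reactant, N3 carries a methyl group, the allyl chain of C8, C4 and C7, and C2, which also bears a hydroxyphenyl ring and the methylene end C1. Reading the two sides of the arrow, the new bond C1-C7 forms between the terminal carbons and N3-C8 breaks. C2-N3 and C8-C4 each rise to a double bond, and C1-C2 and C4-C7 each drop to a single bond. The methyl group stays on N3, and the hydroxyphenyl ring stays on C2. The step drawn here, read from left to right, is a Claisen-type [3,3]-sigmatropic rearrangement of an allyl vinyl or allyl aryl ether, sulfide or amine.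

The saddle point and the minima on both sides were optimised at B3LYP-D3(BJ)/def2-SVP, and every other level in this discussion is a single point on those geometries. How high is the saddle point above the reactant, what number does each level assign to it, and how far apart do those numbers lie? What is the reaction energy at each level?

The level is B3LYP-D3(BJ)/def2-SVP in the gas phase, the energies are given in electronic energy and a barrier is counted from the reactant at its lowest located minimum, unless something else is named. For the saddle point, the calculation gives a 39.7 kcal/mol barrier above the reactant at its lowest located minimum, in electronic energy at B3LYP-D3(BJ)/def2-SVP in the gas phase. A single point on those structures yields a 41.4 kcal/mol barrier above the reactant at its lowest located minimum, in electronic energy at PBE0-D3(BJ)/def2-TZVP//B3LYP-D3(BJ)/def2-SVP in the gas phase. The last single point returns a 46.3 kcal/mol barrier above the reactant at its lowest located minimum, in electronic energy at ωB97X-D/6-311+G(d,p)//B3LYP-D3(BJ)/def2-SVP in the gas phase.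

The two ends of the step come next. The optimised minima give a -6.5 kcal/mol reaction energy between the reactant and the product, each at its lowest located minimum, in electronic energy at B3LYP-D3(BJ)/def2-SVP in the gas phase. A single point on those minima yields a -6.9 kcal/mol reaction energy between the reactant and the product, each at its lowest located minimum, in electronic energy at PBE0-D3(BJ)/def2-TZVP//B3LYP-D3(BJ)/def2-SVP in the gas phase. The last single point returns a -7.0 kcal/mol reaction energy between the reactant and the product, each at its lowest located minimum, in electronic energy at ωB97X-D/6-311+G(d,p)//B3LYP-D3(BJ)/def2-SVP in the gas phase.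

How far does each barrier lie from the one at the level of the geometry? In the same order of levels, from B3LYP-D3(BJ)/def2-SVP to PBE0-D3(BJ)/def2-TZVP//B3LYP-D3(BJ)/def2-SVP the barrier, counted from the reactant at its lowest located minimum, rises by 1.7 kcal/mol; both barriers are in electronic energy in the gas phase. From B3LYP-D3(BJ)/def2-SVP to ωB97X-D/6-311+G(d,p)//B3LYP-D3(BJ)/def2-SVP the barrier, counted from the reactant at its lowest located minimum, rises by 6.6 kcal/mol; both barriers are in electronic energy in the gas phase.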